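How far along its path does the saddle point of this step lie, and where does that stand among steps of the same class?

Let us begin with the drawing and with what sits at the reacting atoms: `N#C[C:5]1=[C:9](C#N)[C@H:8]2[CH2:1][CH2:11][C@@H:6]1[CH:10]=[C:3]2c1ccco1>>N#C[c:5]1[c:9](C#N)[cH:8][c:3](-c2ccco2)[cH:10][cH:6]1.[CH2:1]=[CH2:11]`. C8 and C6 are the two bridgehead carbons. Each carries one hydrogen and is tied to three ring neighbours. Beside C8 stand C9, which bears a cyano group, and C3, which bears a furan ring, joined through the furan carbon next to its oxygen. Beside C6 stand C5, which bears the other cyano group, and C10, which carries a hydrogen. Both cyano groups therefore sit on the one double bond, C9-C5, and the furan ring sits on the other double bond, C10-C3, at the end attached to C8. C1 and C11 are plain methylene carbons, with hydrogens as their only substituents.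

The step drawn here, read from left to right, is a retro-Diels-Alder loss of an alkene from a bicyclooctadiene to an arene.

Now the account of the step. Read the reactant `N#C[C:9]1=[C:5](C#N)[C@H:6]2[CH:10]=[C:3](c3ccco3)[C@@H:8]1[CH2:1][CH2:11]2` as a six-membered ring, made of C5, C9, C8, C3, C10 and C6, with a two-carbon bridge of C1 and C11 spanning it from C8 to C6. Two bonds break: C8-C1 and C6-C11. Those are the two bonds to watch along the path, and each joins a bridgehead to one end of the bridge. With both gone, the bridge leaves as ethene, `[CH2:1]=[CH2:11]`, and C11-C1 rises to a double bond. No new bond between separate atoms is drawn anywhere in this step.

The ring that stays behind changes its bonding as well. C8-C9, C8-C3, C5-C6 and C6-C10 are single as drawn in the reactant, and each gains double-bond character. C9-C5 and C10-C3 are double as drawn in the reactant and are ring bonds of the arene in the product. That product is `N#C[c:5]1[cH:6][cH:10][c:3](-c2ccco2)[cH:8][c:9]1C#N`, a benzene ring with cyano groups on the neighbouring carbons C5 and C9, the furan ring on C3, and hydrogens on C8, C10 and C6. The furan ring and the two cyano groups are drawn alike on both sides of the arrow.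

Energies are electronic, at B3LYP-D3(BJ)/def2-SVP in the gas phase, counted from the minimum at the reactant end of the path; how far a bond has come means the share made of its change in Wiberg bond order between the path's two ends. This step's barrier is 31.0 kcal/mol and its reaction energy +0.2 kcal/mol. The saddle point has C8-C1 at 2.08 Å (bond order 0.48) and C6-C11 at 2.15 Å (bond order 0.43). On the mean the two breaking bonds have come 52% of their way at the saddle point; the 43 steps of its class computed alike show a median of 50%, eight of ten between 49% and 50%: this step lies over the upper end of that span. Up to a reaction energy of -10.3 kcal/mol, their median, these steps make up the more downhill half, with saddle points at a median of 49%; the other half at 50%: within a point of each other: in this class the two halves do not part; this step is of the less downhill half. Three classes computed alike, in the order of their median reaction energies, each with that median and with the median of how far the bonds have come at its saddle points: 274 steps of the kind a retro-Diels-Alder loss of dinitrogen from a 3,6-dihydropyridazine to a diene: -31.5 kcal/mol, 38%; this step's own class, 43 steps: -10.3 kcal/mol, 50%; 508 steps of the kind a [1,5]-sigmatropic hydrogen shift: -3.4 kcal/mol, 49%. Within one point of the median of this step's class: there lie eight of ten or more of its steps, and so much a next step of the class has to allow for.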